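Start from the drawing. In `FC(F)(F)[C:9]([CH+][C:8](Cl)=[CH2:1])=[CH2:5]>>FC(F)(F)[C:9]1=C[C+:8](Cl)[CH2:1][CH2:5]1`, a trifluoromethyl group sits on C9 and a chlorine atom on C8, and each of these two carbons carries a methylene end: C5 on C9, C1 on C8. Between C9 and C8 stands one further carbon with a single hydrogen, and the drawing puts the formal positive charge there.

The step drawn here, read from left to right, is a 4 pi electrocyclic ring closure of a pentadienyl cation.

To follow the bonds, by bond order is meant the Wiberg bond order in the IAO basis, by charge the IAO charge, at B3LYP-D3(BJ)/def2-SVP. What has to change? C1-C5 forms, and the drawing shows no bond breaking. C1-C8 drops to a single bond, C9-C5 drops to a single bond, and the bond from C9 to the central CH carbon rises to a double bond. The drawn product is a five-membered ring. In it the formal positive charge stands on C8, next to the chlorine, and C9 keeps the trifluoromethyl group.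

That leaves several things to establish. How close must the two methylene ends come at the saddle point, and how much of the new bond exists there? The optimised saddle point, with a single imaginary frequency of 236i cm-1, has a C1-C5 distance of 2.50 Å at the transition state and a C1-C5 bond order of 0.28. The yardstick is the finished ring, with a C1-C5 distance of 1.53 Å at the product end of the path. How far has the new bond come? C1-C5 has covered 19% of the way to its product bond order at the transition state.

And the two drawn double bonds? The saddle point has a C1-C8 bond order of 1.47 and a C9-C5 bond order of 1.47. The transition state is early, and the path has a single stage.

Does charge move onto or off the joining carbons? The calculation starts from C1 with a charge of -0.12 e at the reactant end of the path and C5 with a charge of -0.10 e. Its saddle point has C1 with a charge of -0.15 e at the transition state and C5 with a charge of -0.12 e.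

Any height needs a stated convention: energies are given in electronic energy with zero-point energy at ωB97M-V/def2-TZVP//B3LYP-D3(BJ)/def2-SVP in the gas phase, unless something else is named, and a barrier is counted from the reactant at its lowest located minimum. How high is the climb, and how much does the answer depend on the method? The barrier in electronic energy with zero-point energy above the reactant at its lowest located minimum in the gas phase, always with the saddle point and the minima on both sides as optimised at B3LYP-D3(BJ)/def2-SVP, comes to 8.1 kcal/mol at B3LYP-D3(BJ)/def2-SVP, 7.1 kcal/mol at B3LYP-D3(BJ)/6-31G(d), 7.7 kcal/mol at M06-2X/6-311+G(d,p), 7.7 kcal/mol at ωB97X-D/def2-SVP and 6.2 kcal/mol at ωB97M-V/def2-TZVP.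

Does a continuum medium alter the picture? Going from the gas phase to the SMD (solvation model based on density) continuum model of acetonitrile at B3LYP-D3(BJ)/def2-SVP, in electronic energy, lowers the barrier, counted from the reactant at its lowest located minimum, by 2.5 kcal/mol. For the other medium treated in the same way, going from the gas phase to the SMD (solvation model based on density) continuum model of toluene at B3LYP-D3(BJ)/def2-SVP, in electronic energy, lowers the barrier, counted from the reactant at its lowest located minimum, by 1.4 kcal/mol.

Where does the step end? The ring closure comes out with a reaction energy in electronic energy with zero-point energy between the separate, relaxed molecules of the two sides at ωB97M-V/def2-TZVP//B3LYP-D3(BJ)/def2-SVP in the gas phase that comes to -34.2 kcal/mol.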